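How do I read this step, from the drawn structures to its barrier?

Start with the bonds that change, read from the drawing: `C[C:8]#[N+:6][S-:3].COC(=O)[C:5](C1CC1)=[O:4]>>COC(=O)[C@@:5]1(C2CC2)[S:3][N:6]=[C:8](C)[O:4]1`. C8-O4 and S3-C5 form. O4-C5 drops to a single bond, and C8-N6, drawn triple on the left, is drawn double on the right. The step drawn here, read from left to right, is a 1,3-dipolar cycloaddition of a nitrile sulfide to a carbonyl group. Here partner A is `C[C:8]#[N+:6][S-:3]`, which bears S3, N6 and C8, and partner B is `COC(=O)[C:5](=[O:4])C1CC1`, which bears O4 and C5. Now look at the groups on the reacting atoms. C8 carries a methyl group, and C5 carries a cyclopropyl group and the methyl ester group. The product is a five-membered ring, with the cyclopropyl and ester groups on one ring carbon.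

That leaves several open questions. What does the path look like between its two ends? Which partner gives electrons? What does it cost to bend each partner into shape? How high is the climb, and where does the step end?

Take the path. The path runs in one stage, and the saddle point has a single imaginary frequency of 371i cm-1. Its geometry shows 1.91 Å for C8-O4 and 2.60 Å for S3-C5 at the transition state. The closed ring has C8-O4 measuring 1.37 Å at the product end of the path and S3-C5 measuring 1.90 Å.

Bond orders carry the next part of the story: the bond orders are of Wiberg's kind, in the IAO basis and the charges are IAO charges, at B3LYP-D3(BJ)/def2-SVP. How far have the new bonds come at the saddle point? The bond order of C8-O4 at the transition state, 0.33, and that of S3-C5, 0.32, are about the same. Meanwhile, the two bonds drawn as multiple bonds show a bond order of 2.23 for C8-N6 at the transition state and a bond order of 1.48 for O4-C5. In the calculation, the two forming bonds have made 34% of their change in bond order on average, and the transition state is early.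

Now for the flow of electrons. Partner A has given up 0.17 e of charge at the transition state, and partner B has taken up 0.17 e of charge at the transition state. Turning to the frontier orbitals, the gap from the HOMO of partner B to the LUMO of partner A at B3LYP-D3(BJ)/def2-SVP, 6.8 eV, is larger than the gap from the HOMO of partner A to the LUMO of partner B at B3LYP-D3(BJ)/def2-SVP, 3.7 eV.

The energies come next, and unless something else is named, barriers are counted from the complex of the two partners and given in electronic energy, in the gas phase, at PBE0-D3(BJ)/def2-TZVP//B3LYP-D3(BJ)/def2-SVP. What does the bending cost? The electronic distortion energy of partner A at B3LYP-D3(BJ)/def2-SVP in the gas phase, 19.7 kcal/mol, is larger than that of partner B, 5.9 kcal/mol. Against that cost stands an electronic interaction energy of -27.8 kcal/mol between the two distorted partners at the transition state at B3LYP-D3(BJ)/def2-SVP in the gas phase.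

So how high is the climb? The calculation gives an 8.9 kcal/mol barrier in electronic energy above the complex of the two partners at PBE0-D3(BJ)/def2-TZVP//B3LYP-D3(BJ)/def2-SVP in the gas phase. And the end of the step? It closes with a reaction energy of -29.1 kcal/mol in electronic energy between the minima at the two ends of the path at PBE0-D3(BJ)/def2-TZVP//B3LYP-D3(BJ)/def2-SVP in the gas phase.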